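The reactant `CCOC(=O)[C:7]1=[C:10](c2ccccc2)[O:2][C:9](=[O:8])[C:1]1=[O:4]` is a five-membered ring with one ring oxygen and two adjacent carbonyl groups. An ester group sits on C7 and a phenyl group on C10, the two carbons of the ring double bond. C9 carries O8 and stands between O2 and C1, while C1 carries O4. The step removes C9 from the ring, with O8 still attached, as carbon monoxide `[C-:9]#[O+:8]`. O2-C9 breaks, and C9-C1 breaks. O2-C10 rises to a double bond, C7-C10 drops to a single bond, C1-C7 rises to a double bond, and C9-O8 rises to a triple bond. In the open product `CCOC(=O)[C:7](=[C:1]=[O:4])[C:10](=[O:2])c1ccccc1`, C1 stands between C7 and O4 as the central carbon of a ketene.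

The forecaster reasoned that the two ring bonds would break in one concerted motion. Breaking both at once should cost energy even with a good leaving fragment. The forecaster reasoned that the phenyl on C10 should conjugate with the new carbonyl at O2 and the ester on C7 with the ketene. It judged that the new triple bond and the ketene would repay the two broken ring bonds only in part. The products should therefore lie above the reactant before entropy is counted.

For the height of this step, energies are given in electronic energy at ωB97M-V/def2-TZVP//B3LYP-D3(BJ)/def2-SVP in the gas phase, unless something else is named, and a barrier is counted from the reactant at its lowest located minimum. The calculation gives a 28.3 kcal/mol barrier in electronic energy above the reactant at its lowest located minimum at ωB97M-V/def2-TZVP//B3LYP-D3(BJ)/def2-SVP in the gas phase. The blind forecast of 30.0 kcal/mol for the barrier in electronic energy above the reactant at its lowest located minimum at ωB97M-V/def2-TZVP//B3LYP-D3(BJ)/def2-SVP in the gas phase came out 1.7 kcal/mol too high, which counts as a hit.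

The minimum at the reactant end of the path is a starting point of its own, and from there the saddle point stands at a 28.4 kcal/mol barrier in electronic energy above the minimum at the reactant end of the path at ωB97M-V/def2-TZVP//B3LYP-D3(BJ)/def2-SVP in the gas phase.

The level of theory is the next thing to vary. On the geometries optimised at B3LYP-D3(BJ)/def2-SVP, the saddle point's and those of the minima on both sides, the barrier in electronic energy above the reactant at its lowest located minimum in the gas phase comes to 31.2 kcal/mol at B3LYP-D3(BJ)/def2-SVP, 30.4 kcal/mol at B3LYP/6-31G(d), 29.5 kcal/mol at B3LYP-D3(BJ)/6-31G(d), 35.3 kcal/mol at ωB97X-D/def2-SVP and 28.3 kcal/mol at ωB97M-V/def2-TZVP. Set against the level of the geometry itself, in electronic energy in the gas phase, the change from B3LYP-D3(BJ)/def2-SVP to B3LYP/6-31G(d)//B3LYP-D3(BJ)/def2-SVP moves the barrier, counted from the reactant at its lowest located minimum, by 0.8 kcal/mol, which counts as about the same. The second comparison reads differently: in electronic energy in the gas phase, the change from B3LYP-D3(BJ)/def2-SVP to B3LYP-D3(BJ)/6-31G(d)//B3LYP-D3(BJ)/def2-SVP lowers the barrier, counted from the reactant at its lowest located minimum, by 1.7 kcal/mol. In the third, in electronic energy in the gas phase, the change from B3LYP-D3(BJ)/def2-SVP to ωB97X-D/def2-SVP//B3LYP-D3(BJ)/def2-SVP raises the barrier, counted from the reactant at its lowest located minimum, by 4.1 kcal/mol.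

For the step as a whole, from the ring to its two fragments, the calculation arrives at a reaction energy of 12.2 kcal/mol in electronic energy between the separate, relaxed molecules of the two sides at ωB97M-V/def2-TZVP//B3LYP-D3(BJ)/def2-SVP in the gas phase. The blind forecast of 8.0 kcal/mol for the reaction energy in electronic energy between the separate, relaxed molecules of the two sides at ωB97M-V/def2-TZVP//B3LYP-D3(BJ)/def2-SVP in the gas phase came out 4.2 kcal/mol too low.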